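`Br[c:3]1o[cH:4][cH:2][cH:1]1.C[C:7](C=O)=[CH2:8]`

On seeing the two structures, the forecaster reasoned that the aldehyde group would polarise the alkene toward its methylene end. It reasoned that C8 should therefore bind its partner C3 at the closer range. The forecaster thought that C7 would come to C4 at a stretched distance, since C7 carries both the methyl and the aldehyde group. The forecaster argued that the furan ring should be a reluctant diene, and that building a quaternary centre at C7 would add to the cost of the climb. To the forecaster, the long distances and a ring that would pucker only slightly spoke for a saddle point on the early side.

What has to be settled before any of this can be weighed? To begin with, the names: partner A is `Br[c:3]1[cH:1][cH:2][cH:4]o1`, which bears C1, C2, C3 and C4, and partner B is `[CH2:8]=[C:7](C)C=O`, which bears C7 and C8. The drawn structures fix the bookkeeping. C3-C8 forms and C4-C7 forms. C3-C1 drops to a single bond, C2-C4 drops to a single bond and C8-C7 drops to a single bond, while C1-C2 rises to a double bond. The ring oxygen of the furan ends as a bridge between C3 and C4. The reacting atoms form a ring of six atoms at the saddle point, in the exo arrangement, with the aldehyde carbonyl group s-cis to the reacting double bond beside it.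

How close is the methylene carbon to the brominated carbon at the top of the path? The optimised structure has a C3-C8 distance of 1.92 Å at the transition state. On that length, the forecast of 2.15 Å for C3-C8 came out 0.23 Å too long. And the other contact? There the geometry shows a C4-C7 distance of 2.50 Å. The forecast of 2.45 Å for C4-C7 came out 0.05 Å too short, which counts as a hit.

A distance alone does not tell how much bonding is present, and a second measure is needed; bond orders are Wiberg bond orders in the IAO basis and charges are IAO charges, at B3LYP-D3(BJ)/def2-SVP. By that measure, the bond order of C3-C8 at the transition state, 0.54, is larger than that of C4-C7, 0.24. Does charge pass between the two molecules on the way? In the calculation, partner A has given up 0.14 e of charge at the transition state.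

How high is the climb? A convention has to be fixed here: what follows is electronic energy at ωB97M-V/def2-TZVP on geometries from B3LYP-D3(BJ)/def2-SVP in the gas phase wherever nothing else is named, with each barrier counted from the separated molecules. The geometry level by itself yields a barrier of 17.3 kcal/mol in electronic energy above the separated molecules at B3LYP-D3(BJ)/def2-SVP in the gas phase. The refined energy on the same geometry is a barrier of 22.1 kcal/mol in electronic energy above the separated molecules at ωB97M-V/def2-TZVP//B3LYP-D3(BJ)/def2-SVP in the gas phase. Against this value, the blind forecast of 23.0 kcal/mol for the barrier in electronic energy above the separated molecules at ωB97M-V/def2-TZVP//B3LYP-D3(BJ)/def2-SVP in the gas phase came out 0.9 kcal/mol too high, which counts as a hit.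

What remains is where on the path the saddle point lies. Counted per bond, C3-C8 has covered 56% of the way to its product bond order at the transition state, and C4-C7 has covered 26% of the way to its product bond order. Over both, the two forming bonds have made 41% of their change in bond order on average. As to the position, the blind forecast that the transition state would be early does not hold: the transition state is central.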